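Study notes, nitrone plus terminal alkyne. Start with what sits on the reacting atoms as drawn. In `COC(=O)C[N+:4](=[CH2:5])[O-:9]`, C5 is a bare methylene end, double-bonded to N4. N4 carries the formal positive charge and O9 the formal negative charge, and N4 also holds a methylene that leads on to the ester group. In `Fc1cc(F)cc([C:1]#[CH:6])c1`, C1 carries the difluorophenyl ring and C6 carries one hydrogen, with both fluorines meta to the alkyne.

The fork: either alkyne carbon can go to either end of the nitrone. The substituted carbon at oxygen path is `COC(=O)C[N+:4](=[CH2:5])[O-:9].Fc1cc(F)cc([C:1]#[CH:6])c1>>COC(=O)C[N:4]1[CH2:5][CH:6]=[C:1](c2cc(F)cc(F)c2)[O:9]1`. Here C5-C6 forms and O9-C1 forms. The substituted carbon at carbon path is `COC(=O)C[N+:4](=[CH2:5])[O-:9].Fc1cc(F)cc([C:1]#[CH:6])c1>>COC(=O)C[N:4]1[CH2:5][C:1](c2cc(F)cc(F)c2)=[CH:6][O:9]1`. Here C5-C1 forms and O9-C6 forms. Each product has a five-membered ring of N4, O9, C5 and the two alkyne carbons. On both paths C5-N4 drops to a single bond, and the triple bond between C1 and C6 ends up as a double bond. The paths differ in the neighbour of the aryl-bearing ring carbon: O9 in one product, C5 in the other.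

From the structures alone, the forecaster reasoned that any new bond to C1 would have to be made right beside the aryl ring. The forecaster argued that O9 would tolerate that neighbour better than trigonal C5, whose hydrogens would meet the ring. The forecaster reasoned that frontier coefficients would favour the same pairing of C5 with C6 and O9 with C1. The forecaster judged that the meta fluorines would shrink the gap somewhat and would not reverse it. The forecaster expected that the substituted carbon at oxygen path would have the lower barrier, and it guessed a figure for the gap.

Unless something else is named, barriers are counted from the separated molecules and given in electronic energy, in the gas phase, at ωB97M-V/def2-TZVP//B3LYP-D3(BJ)/def2-SVP. The blind forecast that the substituted carbon at oxygen path would have the lower barrier holds: the barrier in electronic energy above the separated molecules at ωB97M-V/def2-TZVP//B3LYP-D3(BJ)/def2-SVP in the gas phase on the substituted carbon at carbon path, 10.0 kcal/mol, is higher than that on the substituted carbon at oxygen path, 8.9 kcal/mol. On the size of the gap, the blind forecast of 2.0 kcal/mol for the gap by which the substituted carbon at oxygen path would lie below the other, both barriers taken in electronic energy above the separated molecules at ωB97M-V/def2-TZVP//B3LYP-D3(BJ)/def2-SVP in the gas phase, came out 0.9 kcal/mol too large, which counts as a hit.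

Now the two transition states, where the reacting atoms form a ring of five atoms on each path. The optimised structure on the substituted carbon at oxygen path has lengths of 2.16 Å for C5-C6 and 2.27 Å for O9-C1 at the transition state of the substituted carbon at oxygen path. Over on the substituted carbon at carbon path, the optimised structure has lengths of 2.28 Å for C5-C1 and 2.03 Å for O9-C6 at the transition state of the substituted carbon at carbon path.

Both paths are on the page now, so the comparison can stand. The substituted carbon at oxygen path is favoured over the substituted carbon at carbon path, of the paths computed. In numbers, the barrier in electronic energy above the separated molecules at ωB97M-V/def2-TZVP//B3LYP-D3(BJ)/def2-SVP in the gas phase of the substituted carbon at oxygen path lies 1.1 kcal/mol below that of the substituted carbon at carbon path.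

What sets the two transition states apart? Take the progress of the bonds to begin with. Bond orders are Wiberg bond orders in the IAO basis, at B3LYP-D3(BJ)/def2-SVP. The mean share of their change in bond order that the two forming bonds have made at the transition state of the substituted carbon at carbon path, 30%, and that at the transition state of the substituted carbon at oxygen path, 29%, are about the same, and the transition state is early in both paths. Next, the balance between the two forming bonds: the synchronicity at the transition state of the substituted carbon at carbon path, 0.98, is larger than that at the transition state of the substituted carbon at oxygen path, 0.81. At the transition state of the substituted carbon at carbon path, O9-C6 and C5-C1 are about equally far along. Turning to the products, the reaction energy in electronic energy between the separate, relaxed molecules of the two sides at ωB97M-V/def2-TZVP//B3LYP-D3(BJ)/def2-SVP in the gas phase on the substituted carbon at oxygen path, -56.2 kcal/mol, is lower than that on the substituted carbon at carbon path, -53.8 kcal/mol. One last comparison for my own reference: the barrier in electronic energy above the separated molecules at B3LYP-D3(BJ)/def2-SVP in the gas phase on the substituted carbon at carbon path, 4.1 kcal/mol, is higher than that on the substituted carbon at oxygen path, 2.6 kcal/mol.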